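The bonds at stake in `CC(C)C/[CH:8]=[CH:1]/[CH2:6][SiH:2](C)C>>CC(C)C[C@H:8]([CH:1]=[CH2:6])[SiH:2](C)C` are Si2-C8, which forms, and Si2-C6, which breaks. In the same step C6-C1 rises to a double bond and C1-C8 drops to a single bond, so the silicon atom passes from one end of a three-carbon chain to the other while the double bond moves the opposite way. In both reactions Si2 carries two methyl groups and one hydrogen atom, and the one thing that varies is the group on C8. The reactant `CC(C)C/[CH:8]=[CH:1]/[CH2:6][SiH:2](C)C` has an isobutyl group there; the reactant `C[SiH:2](C)[CH2:6]/[CH:1]=[CH:8]/c1ccc(C#N)cc1` has a 4-cyanophenyl group. The varied group therefore stands directly on an atom that gains a bond, the atom that receives the silicon, and C6 lies two bonds from that atom. In the isobutyl member a methylene carbon joins the branched chain to C8; in the 4-cyanophenyl member a ring carbon is joined to C8, and the cyano group stands at the ring position opposite.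

What does this exchange of groups do to the barrier, and what differs between the two transition states? Barriers are counted from the reactant at its lowest located minimum; unless something else is named they are given in electronic energy, in the gas phase, at ωB97M-V/def2-TZVP//B3LYP-D3(BJ)/def2-SVP. In the calculation, from the isobutyl member to the 4-cyanophenyl member the barrier in electronic energy above the reactant at its lowest located minimum at ωB97M-V/def2-TZVP//B3LYP-D3(BJ)/def2-SVP in the gas phase goes down by 2.4 kcal/mol, from 48.9 kcal/mol to 46.5 kcal/mol. For comparison, the barrier in electronic energy above the reactant at its lowest located minimum at B3LYP-D3(BJ)/def2-SVP in the gas phase for the isobutyl member, 51.3 kcal/mol, is higher than that for the 4-cyanophenyl member, 46.2 kcal/mol.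

Now the two transition states, taken one bond at a time; for these, charges are IAO charges and bond orders are Wiberg bond orders in the IAO basis, at B3LYP-D3(BJ)/def2-SVP. The group stands on C8. The next bond to ask about is Si2-C8, the one closing on that atom: how does it compare with Si2-C6, the one opening at the other end of the chain? Si2-C6 is further along than Si2-C8 at the transition state of the isobutyl member, and at the transition state of the 4-cyanophenyl member, Si2-C6 is further along than Si2-C8. Where on the path does each saddle point stand? The transition state is central in both members. The two members are about the same in the mean share of their change in bond order that the two forming and breaking bonds have made, the charge on Si2 and the charge on C8, all at the transition state.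

How evenly do the bonds change in each member? Here the calculation finds that the synchronicity at the transition state of the isobutyl member, 0.55, is larger than that at the transition state of the 4-cyanophenyl member, 0.46. As for where the step ends, the reaction energy in electronic energy between the separate, relaxed molecules of the two sides at ωB97M-V/def2-TZVP//B3LYP-D3(BJ)/def2-SVP in the gas phase for the isobutyl member, 2.6 kcal/mol, and that for the 4-cyanophenyl member, 3.6 kcal/mol, are about the same. There remains C6, the atom that gives up the silicon. At this atom, the charge on C6 at the transition state of the 4-cyanophenyl member, -0.40 e, is more positive than that at the transition state of the isobutyl member, -0.48 e. Does the charge on C6 at the transition state go along with the barrier here?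

In this pair the lower barrier in electronic energy above the reactant at its lowest located minimum at ωB97M-V/def2-TZVP//B3LYP-D3(BJ)/def2-SVP in the gas phase goes with the less negative charge on C6 at the transition state.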